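The bonds to be made and broken are read from the reaction as drawn, `O=[C:8]=[CH:7]Br.C[C:1]1=[CH:4]C1>>C[C@:1]12C[C@H:4]1[C@@H:7](Br)[C:8]2=O`. The step drawn here, read from left to right, is a [2+2] cycloaddition of a ketene with an alkene to a cyclobutanone. Two bonds form, C7-C4 and C8-C1, and no bond breaks outright. C7-C8 drops to a single bond, and C1-C4 drops to a single bond as well. The ketene partner is `O=[C:8]=[CH:7]Br`. Its central carbon, C8, is doubly bonded to the oxygen on one side and to C7 on the other, and it bears no further substituent. C7 carries a bromine atom and a hydrogen atom. The alkene partner is `C[C:1]1=[CH:4]C1`, a cyclopropene: a three-membered ring in which C1 and C4 are the doubly bonded carbons and an unlabelled methylene carbon closes the ring. The two alkene carbons differ as drawn, with a methyl group on C1 and a hydrogen atom on C4. The pairing in the drawn reaction joins the bromine-bearing C7 to the hydrogen-bearing C4, and the central ketene carbon C8 to the methyl-bearing C1. The product, `C[C@:1]12C[C@H:4]1[C@@H:7](Br)[C:8]2=O`, has a new four-membered ring of C1, C4, C7 and C8, fused to the three-membered ring through the shared C1-C4 bond. In it C8 is a ketone carbonyl carbon, C7 bears the bromine and a hydrogen, C4 bears a hydrogen, and C1 bears the methyl group and four carbon neighbours in all. The drawn product has a defined configuration at C1, C4 and C7. The geometries come from B3LYP-D3(BJ)/def2-SVP; the barriers, electronic energies in the gas phase, count from the separated molecules. At B3LYP-D3(BJ)/def2-SVP this step's barrier is 8.5 kcal/mol, at B3LYP-D3(BJ)/def2-TZVP 10.8 kcal/mol: a move by +2.3 kcal/mol. Among the 86 steps of its class computed alike the median move is +2.9 kcal/mol; between +2.0 kcal/mol and +4.0 kcal/mol lie eight of ten: this step lies inside that span. What to allow for on a next step of this class computed alike: 1.1 kcal/mol around the barrier at B3LYP-D3(BJ)/def2-SVP with the class's median added, as in eight of ten or more of these steps. On this step itself 8.5 kcal/mol with the median added gives 11.4 kcal/mol, 0.6 kcal/mol from the 10.8 kcal/mol at B3LYP-D3(BJ)/def2-TZVP: within that allowance.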